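Bonds to make in `[CH2:7]=[O+:9][O-:5].CC(=O)O[CH:3]=[C:2](C)C>>CC(=O)O[C@H:3]1[O:5][O:9][CH2:7][C:2]1(C)C`: C7-C2 and O5-C3. On the side of what is lost, C7-O9 drops to a single bond and C2-C3 drops to a single bond.

The step drawn here, read from left to right, is a 1,3-dipolar cycloaddition of a carbonyl oxide to an alkene.

The left side holds two molecules. The carbonyl oxide `[CH2:7]=[O+:9][O-:5]` has a methylene end, C7, double-bonded to the middle oxygen O9, which carries the formal plus charge, and the terminal oxygen O5 carries the formal minus charge. The alkene `CC(=O)O[CH:3]=[C:2](C)C` has its double bond between C3 and C2. The acetoxy group sits on C3, the alkene end that takes O5. C2, the end that takes C7, bears two methyl groups.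

The right side is one molecule, `CC(=O)O[C@H:3]1[O:5][O:9][CH2:7][C:2]1(C)C`, with a five-membered ring. Its ring atoms in order are C3, O5, O9, C7 and C2. The formal charges on O9 and O5 are gone in the product. C3 now bears two oxygens, O5 and the acetoxy oxygen, and it is a stereocentre, drawn with one configuration. C2 ends up with four carbon neighbours.

Both reaction energies are taken between the separate, relaxed molecules of the two sides, the reactant side's energy being taken off the product side's; the geometries, the harmonic frequencies and the energies all come from one level, B3LYP-D3(BJ)/def2-SVP in the gas phase; in this class two molecules become one. This step's reaction energy: -69.6 kcal/mol in electronic energy, -64.7 kcal/mol with zero-point energy; the correction is +4.9 kcal/mol. The correction is a change in zero-point energy, the energy that every vibration keeps even at absolute zero: one molecule made from two has more vibrations than the two had together. For the 22,029 computed steps of whatever class in which two molecules become one, the largest with 28 non-hydrogen atoms, the median of the corrections is +4.5 kcal/mol and four in five fall between +3.4 kcal/mol and +5.6 kcal/mol; a step of an unknown class can go by this: add 4.5 kcal/mol to its electronic reaction energy, give or take 1.1 kcal/mol. That count is mostly of cycloadditions, though, and a whole class of any kind can lie outside its margin. Narrowed to this class (241 counted steps) the median correction is +5.1 kcal/mol and four in five fall between +4.5 kcal/mol and +5.5 kcal/mol; this step lies inside that range. On a further step of the class the estimate of the reaction energy with zero-point energy is its electronic reaction energy plus 5.1 kcal/mol, give or take 0.6 kcal/mol, that range's farthest reach from its median; the two margins come from how far the corrections scatter; the error of the level itself is in neither. Worked on this step, the rule by the count of molecules gives -65.1 kcal/mol; computed: -64.7 kcal/mol; 0.4 kcal/mol apart, inside the count's margin of 1.1 kcal/mol. With the class known, -69.6 kcal/mol plus 5.1 kcal/mol comes to -64.5 kcal/mol, which leaves 0.2 kcal/mol to the computed -64.7 kcal/mol, inside the class's margin of 0.6 kcal/mol; the nearer estimate is the class's.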